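How high is the barrier of this gold step? Turn first to the drawing. `[Au+:1]<-1(<-[P:4](C)(C)c2ccccc2)<-[C:3](C)#[C:5]1c1c2cn[nH]c2c2c(c([nH]c2c1[NH2:2])CC)-c1ccccc1>>[Au:1](<-[P:4](c1ccccc1)(C)C)[C:5]1=[C:3](C)[NH2+:2]c2c1c1c(c3c(-c4ccccc4)c(CC)[nH]c23)[nH]nc1`. The source of energies and structures is a neural network potential, OrbMol v2. What sits on the metal? In the starting complex Au1 bears dimethylphenylphosphine. The same gold holds the alkyne C3-C5 side-on. C3 bears a methyl group, and C5 bears a fused system of pyrazole, benzene and pyrrole rings, with ethyl and phenyl groups on the pyrrole. The amine N2 sits on the ring carbon next to the one bonded to C5. The step is the closure of a five-membered ring by a neighbouring heteroatom on a gold-bound alkyne. As drawn, C3-N2 forms, and Au1-C3 breaks. In the end structure N2 is an ammonium with two hydrogens, and C5 holds the gold and its phosphine. The whole holds one positive charge overall, with no counterion.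

The forecaster saw the drawing, the kind of step, the method and a note on the starting form, and no number. The forecaster judged that the strongly donating phosphine left the gold a moderate activator of the alkyne, leaning toward C5, where the aryl group could share charge. It reasoned that N2 sat on a very electron-rich ring system, yet had to give up its conjugation with that ring and reach C3 at a strained angle. It expected the methyl group on C3 to add slight hindrance while helping C3 carry positive charge. It judged that the tight geometry kept the barrier from being very small, while no charge separation arose in this cation. It reasoned that the ammonium at N2 had lost its conjugation and that the ring was not yet a true indole, leaving the step only modestly downhill. It expected a fairly central saddle point, with the metal sliding onto C5.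

What did the calculation find at the metal? At the outset Au1-C5 is 2.32 Å, at the top 2.11 Å, at the finish 2.07 Å. Au1-C3 goes from 2.27 Å through 2.73 Å at the top to 3.07 Å. The angle Au1-C5-C3 passes from 72° through 106° at the top to 127°. At the top the angle P4-Au1-C5 is 175°, at the finish 177°. And at the new bond? C3-N2 moves from 2.30 Å at the top to 1.52 Å at the finish. At the top C5-C3 measures 1.26 Å; it is 1.23 Å at the outset and 1.33 Å at the finish. OrbMol v2 aims to copy ωB97M-V/def2-TZVPD, and a small network taught at that level on like steps corrected the electronic energies. Now you can turn to the energies. Barriers are counted from the starting minimum, in gas-phase electronic energy. The step climbs over a 15.1 kcal/mol barrier. One starting conformer underlies the barrier. The end lies 3.6 kcal/mol below the start. The finish then faces a return barrier of 18.7 kcal/mol. The electronic energies hold no zero-point energy. The other steps of the cycle were not calculated.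

And how did the forecast fare? The guess of 14.0 kcal/mol for the barrier was 1.1 kcal/mol too low. For end minus start the forecast came to -6.0 kcal/mol, 2.4 kcal/mol too low. The guess of 2.03 Å for C3-N2 in the transition state ended up 0.27 Å too short. The guess for Au1-C3 at the saddle point, 2.62 Å, came out 0.11 Å too short.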